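Which bonds change when this chlorinated boron compound meets acetaldehyde, and what can be said about the barrier of the step?

Begin with the groups on the reacting atoms, as the drawing gives them: `CO[B:4](OC)[CH2:9]/[CH:5]=[CH:1]/Cl.C[CH:7]=[O:2]>>CO[B:4](OC)[O:2][C@H:7](C)[C@@H:1](Cl)[CH:5]=[CH2:9]`. The step drawn here, read from left to right, is an allylboration of an aldehyde.

In the boron compound, B4 carries two methoxy groups and the methylene carbon C9. C9 is joined to C5, and C5 is double-bonded to C1, which bears one hydrogen and the chlorine. The three-carbon chain therefore has boron at one end and chlorine at the other. In acetaldehyde, the carbonyl carbon C7 bears a methyl group and a hydrogen, and it is double-bonded to O2.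

Now compare the two sides of the reaction. Two bonds form: C1-C7 joins the chlorine-bearing carbon to the carbonyl carbon, and B4-O2 joins boron to the carbonyl oxygen. One bond breaks: C9-B4, the link between boron and the chain. Along the chain, C5-C9 rises to a double bond and C1-C5 drops to a single bond. In the aldehyde part, O2-C7 drops to a single bond. At the saddle point, the reacting atoms B4, C9, C5, C1, C7 and O2 form a ring of six atoms, in the shape of a chair.

In the product, B4 bears three oxygens: O2 and those of the two methoxy groups. C1 now bears the chlorine, a hydrogen, C7 and a vinyl group made of C5 and C9. C7 bears O2, the methyl group, a hydrogen and C1. Both C1 and C7 are stereocentres, each drawn with a defined configuration.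

Both barriers are electronic energies in the gas phase, counted from the complex of the two partners, on geometries from B3LYP-D3(BJ)/def2-SVP. The barriers here count from the complex to which the two molecules first bind: at B3LYP-D3(BJ)/def2-SVP it lies 11.5 kcal/mol below them, and from them the barrier would read -1.3 kcal/mol, a negative number. One caution: in a basis of this size each partner borrows the other's basis functions once the two are close, which lowers the complex and the transition state by a few kcal/mol against the separated molecules (basis-set superposition). Between B3LYP-D3(BJ)/def2-SVP and B3LYP-D3(BJ)/def2-TZVP this step's barrier moves by +3.2 kcal/mol: from 10.2 kcal/mol to 13.4 kcal/mol. Its class, 112 steps computed alike, has a median of +3.2 kcal/mol for that change, with eight of ten from +2.5 kcal/mol to +3.6 kcal/mol: this step lies inside that span. What to allow for on a next step of this class computed alike: 0.7 kcal/mol around the barrier at B3LYP-D3(BJ)/def2-SVP with the class's median added, as in eight of ten or more of these steps. For this step the sum is 13.4 kcal/mol and the barrier at B3LYP-D3(BJ)/def2-TZVP 13.4 kcal/mol: 0.0 kcal/mol apart, within the allowance; taken as it is, the barrier at B3LYP-D3(BJ)/def2-SVP misses that at B3LYP-D3(BJ)/def2-TZVP by 3.2 kcal/mol; this step is itself among the 112 steps counted.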